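`FC(F)(F)[N+:4](=[O:8])[O-:9].CO[CH:2]=[CH2:7]`

You ask how one saddle point can have several barriers, and which number is "the barrier" of this step.

Start with the bonds. O8-C7 forms and O9-C2 forms, two new bonds. O8-N4 drops to a single bond, and C7-C2 drops to a single bond. The nitrogen compound `[O:8]=[N+:4]([O-:9])C(F)(F)F` carries O8, O9 and the trifluoromethyl group on N4. Its partner `[CH2:7]=[CH:2]OC` has the methoxy group on C2, and C7 is a methylene end. The product `CO[C@@H:2]1[CH2:7][O:8][N:4](C(F)(F)F)[O:9]1` holds a ring of five atoms: N4, O8, C7, C2 and O9. At the transition state the reacting atoms form a ring of five atoms, endo.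

That is one structure on the path. What is its height? How far does each kind of energy move that height? And how far does the method of calculation move it?

A number needs a convention: energies are given in electronic energy at ωB97M-V/def2-TZVP//B3LYP-D3(BJ)/def2-SVP in the gas phase, unless something else is named, and a barrier is counted from the separated molecules. Under this convention, the step has a 21.7 kcal/mol barrier in electronic energy above the separated molecules at ωB97M-V/def2-TZVP//B3LYP-D3(BJ)/def2-SVP in the gas phase.

Now take the kinds of energy one at a time. Zero-point energy is the vibrational energy that a molecule retains even in its lowest vibrational state. With this term included, the step has a 22.6 kcal/mol barrier in electronic energy with zero-point energy above the separated molecules at ωB97M-V/def2-TZVP//B3LYP-D3(BJ)/def2-SVP in the gas phase. Going from electronic energy to electronic energy with zero-point energy at B3LYP-D3(BJ)/def2-SVP in the gas phase moves the barrier, counted from the separated molecules, by 0.9 kcal/mol, which counts as about the same.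

Enthalpy comes next, and the step has a 21.9 kcal/mol barrier in enthalpy above the separated molecules at ωB97M-V/def2-TZVP//B3LYP-D3(BJ)/def2-SVP in the gas phase. Going from electronic energy to enthalpy at B3LYP-D3(BJ)/def2-SVP in the gas phase moves the barrier, counted from the separated molecules, by 0.2 kcal/mol, which counts as about the same.

Then comes free energy, where the step has a 36.1 kcal/mol barrier in free energy (harmonic, 1 atm) above the separated molecules at ωB97M-V/def2-TZVP//B3LYP-D3(BJ)/def2-SVP in the gas phase. Going from electronic energy to free energy (harmonic, 1 atm) at B3LYP-D3(BJ)/def2-SVP in the gas phase raises the barrier, counted from the separated molecules, by 14.4 kcal/mol.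

The treatment of the low modes is the next choice, and with it the step has a 36.1 kcal/mol barrier in free energy (low modes after Grimme, 1 atm) above the separated molecules at ωB97M-V/def2-TZVP//B3LYP-D3(BJ)/def2-SVP in the gas phase. Going from electronic energy to free energy (low modes after Grimme, 1 atm) at B3LYP-D3(BJ)/def2-SVP in the gas phase raises the barrier, counted from the separated molecules, by 14.4 kcal/mol.

The standard state is the remaining choice. Here the calculation arrives at a 34.2 kcal/mol barrier in free energy (harmonic, 1 M) above the separated molecules at ωB97M-V/def2-TZVP//B3LYP-D3(BJ)/def2-SVP in the gas phase. With the low modes treated as above, the step has a 34.2 kcal/mol barrier in free energy (low modes after Grimme, 1 M) above the separated molecules at ωB97M-V/def2-TZVP//B3LYP-D3(BJ)/def2-SVP in the gas phase. Going from electronic energy to free energy (harmonic, 1 M) at B3LYP-D3(BJ)/def2-SVP in the gas phase raises the barrier, counted from the separated molecules, by 12.5 kcal/mol. Going from electronic energy to free energy (low modes after Grimme, 1 M) at B3LYP-D3(BJ)/def2-SVP in the gas phase raises the barrier, counted from the separated molecules, by 12.5 kcal/mol.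

What do other levels of theory give on the same geometries? The barrier in electronic energy above the separated molecules in the gas phase, always with the saddle point and the minima on both sides as optimised at B3LYP-D3(BJ)/def2-SVP, comes to 14.3 kcal/mol at B3LYP-D3(BJ)/def2-SVP, 17.5 kcal/mol at B3LYP/6-31G(d), 15.3 kcal/mol at PBE0-D3(BJ)/def2-SVP and 21.7 kcal/mol at ωB97M-V/def2-TZVP. Measured against the geometry's own level, going from B3LYP-D3(BJ)/def2-SVP to B3LYP/6-31G(d)//B3LYP-D3(BJ)/def2-SVP, in electronic energy in the gas phase, raises the barrier, counted from the separated molecules, by 3.2 kcal/mol. The remaining comparison runs the same way: going from B3LYP-D3(BJ)/def2-SVP to PBE0-D3(BJ)/def2-SVP//B3LYP-D3(BJ)/def2-SVP, in electronic energy in the gas phase, moves the barrier, counted from the separated molecules, by 1.0 kcal/mol, which counts as about the same.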